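Bonds this step has to make and break, in `C(C[CH:3]=[O:8])C1C[CH2:7]1>>C1C[C@@H:3]([OH:8])[C@H:7]2C[C@@H]12`: C3-C7 and O8-H7 have to form, C7-H7 has to break. By its class are meant the steps of two public data sets, computed anew, that share its pattern of bonds formed, broken and changed in order between the same elements. The reactant, `[O:8]=[CH:3]CCC1C[CH2:7]1`, is an aldehyde with a cyclopropyl group at the end of its chain. C3 is the aldehyde carbon: it carries one hydrogen, a double bond to O8, and a methylene group. A second methylene group comes next along the chain, and that one is attached to the methine carbon of the cyclopropane. The other two ring atoms are methylene carbons, and C7 is one of them. So C7 carries two hydrogens, H7 and one other, and has no substituent beyond its two ring neighbours. Count along the chain from C3 to C7 and there are three carbons between them: the two chain methylene groups and the methine carbon. Nothing in the molecule bears a formal charge, and O8 is its one heteroatom. Note for later: the drawn reaction has one molecule on each side, and the two are isomers with six carbons and one oxygen each. H7 leaves C7 and ends up on O8, and C7 takes up the bond to C3 in its place. O8-C3 drops to a single bond in the same step. At the saddle point the reacting atoms C3, O8, H7 and C7 form a ring of four atoms. The product, `[OH:8][C@@H:3]1CC[C@@H]2C[C@@H:7]21`, has a new five-membered ring, built from C3, C7, the methine carbon and the two chain methylene groups. That ring shares the bond between C7 and the methine carbon with the three-membered ring, which keeps all three of its bonds. C3 now bears a hydroxyl group, one hydrogen and C7, and C7 bears one hydrogen. The product is drawn with defined configuration at C3, C7 and the methine carbon. Barriers from the minimum at the reactant end of the path, in electronic energy, in the gas phase, on geometries optimised at B3LYP-D3(BJ)/def2-SVP. The barrier of this step: 74.8 kcal/mol at B3LYP/def2-SVP; 73.8 kcal/mol at B3LYP-D3(BJ)/def2-SVP; the move, -1.0 kcal/mol. For that change the class's median is -0.5 kcal/mol over 95 steps computed alike; eight of ten lie between -1.4 kcal/mol and 0.0 kcal/mol; this step lies inside that span. A small median move, -0.5 kcal/mol: what counts on a next step of this class computed alike is the allowance, 0.9 kcal/mol around the barrier at B3LYP/def2-SVP with the median added: it held in eight of ten or more of these steps. On this step itself 74.8 kcal/mol with the median added gives 74.3 kcal/mol, 0.5 kcal/mol from the 73.8 kcal/mol at B3LYP-D3(BJ)/def2-SVP: within that allowance; without the median added the miss is 1.0 kcal/mol; this step is itself among the 95 steps counted.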